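We begin at the reactant end of the path, where every bond stands as drawn, and we put the whole step on the board: `CCC(=O)[C:2](=[CH2:1])[CH2:4][S:6][C:8]#[N:9]>>CCC(=O)[C:2]([CH2:1][N:9]=[C:8]=[S:6])=[CH2:4]`. Let us read the left side slowly, atom by atom. C4 is a methylene carbon, and it carries S6 on one side and C2 on the other. C2 is an alkene carbon: it has a double bond to the methylene end C1, and it also bears the ketone carbonyl, whose other side is an ethyl group. S6 is a divalent sulfur, bonded to C4 and to C8. C8 in turn has a triple bond to N9, so that end of the molecule is a thiocyanate group, and N9 is bonded to nothing else.

Now the right side. C1 is bonded to N9, C4 has become the methylene end of the alkene, and N9, C8 and S6 make up an isothiocyanate group, with a double bond on each side of C8. The ketone and its ethyl group stay on C2.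

The step drawn here, read from left to right, is a [3,3]-sigmatropic rearrangement of an allylic cyanate or thiocyanate to an isocyanate or isothiocyanate.

One bond forms, N9-C1, and one breaks, S6-C4. In the drawing, C2-C1 also drops to a single bond, C4-C2 rises to a double bond, C8-S6 rises to a double bond, and N9-C8 goes from triple to double. Walk the chain from C1 through C2, C4, S6 and C8 to N9, and we have counted the six atoms of the ring that the reacting atoms form at the transition state.

We need our terms on the board. The setting, unless another is named: electronic energy, B3LYP-D3(BJ)/def2-SVP, the gas phase, with a barrier measured from the minimum at the reactant end of the path. Charges are IAO charges and bond orders are Wiberg bond orders in the IAO basis.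

Take N9-C1 and S6-C4 as the two distances to watch. The point at 25% of the stretch of the path in which the bonds change has an electronic energy at B3LYP-D3(BJ)/def2-SVP in the gas phase of 15.1 kcal/mol above the minimum at the reactant end of the path, with 2.38 Å for N9-C1 (bond order 0.13), 2.29 Å for S6-C4 (0.63).

With N9-C1 and S6-C4 in view, where does the transition state lie? The transition state comes at 46% of the stretch of the path in which the bonds change.

How far have N9-C1 and S6-C4 moved there, on the scale of their bond orders? At the transition state the two forming and breaking bonds stand, on average, at 49% of their change in bond order; under 40% counts as early and over 60% as late, so it is central; the per cent of the stretch measures something else, the place on the way.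

How high does the ring of C1, C2, C4, S6, C8 and N9 stand at that point? The calculation finds a 19.2 kcal/mol barrier at B3LYP-D3(BJ)/def2-SVP in the gas phase, in electronic energy, above the minimum at the reactant end of the path. Right beside it stands a 27.7 kcal/mol barrier at ωB97M-V/def2-TZVP//B3LYP-D3(BJ)/def2-SVP in the gas phase, in electronic energy, above the minimum at the reactant end of the path.

Now we read N9-C1 and S6-C4 once more. The point at 50% of the stretch of the path in which the bonds change has an electronic energy at B3LYP-D3(BJ)/def2-SVP in the gas phase of 19.0 kcal/mol above the minimum at the reactant end of the path, with 1.99 Å for N9-C1 (bond order 0.43), 2.59 Å for S6-C4 (0.30). The point at 50% of that stretch is not the path's end: its energy stands 28.7 kcal/mol above the minimum at the product end of the path. For the step as a whole, we have a -9.7 kcal/mol reaction energy at B3LYP-D3(BJ)/def2-SVP in the gas phase, in electronic energy, between the minima at the two ends of the path. On the same geometries the more reliable ωB97M-V/def2-TZVP gives this step a reaction energy of -1.1 kcal/mol.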